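The forecaster's first thought went to the carbonyl group of the aldehyde and the two ends of the diene in this drawing: `Br[C:9]([CH:5]=[CH2:2])=[CH2:8].CCOC[CH:3]=[O:4]>>CCOC[C@@H:3]1[CH2:2][CH:5]=[C:9](Br)[CH2:8][O:4]1`. As drawn, from left to right, this step is a hetero-Diels-Alder reaction of a diene with a heterodienophile. Partner A is `[CH2:2]=[CH:5][C:9](=[CH2:8])Br`, which bears C2, C5, C8 and C9, and partner B is `CCOC[CH:3]=[O:4]`, which bears C3 and O4.

What must change? Two bonds form, C2-C3 and C8-O4. C3-O4 drops to a single bond. C2-C5 and C9-C8 each drop to a single bond, and C5-C9 rises to a double bond. The product, `CCOC[C@@H:3]1[CH2:2][CH:5]=[C:9](Br)[CH2:8][O:4]1`, is a six-membered ring of C3, C2, C5, C9, C8 and O4, with the bromine on C9 and the ethoxymethyl chain on C3.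

What should the transition state look like? The forecaster took C2 for the nucleophilic end, probably mistakenly, since the bromine on C9 should make C8 the more nucleophilic one, and reasoned that C2 would attack the electrophilic carbonyl carbon C3. It expected a short C2-C3 distance at the transition state. The forecaster reasoned that C8-O4 would lag behind that distance. It thought that the oxygen lone pairs and the developing allylic character across C5, C9 and C8 would let this bond form late. The forecaster judged the overall position central, with one bond advanced and the other beginning to form.

How high should the barrier be? The forecaster reasoned that the aldehyde would have neither a catalyst nor conjugation to activate it. It reasoned that the ethoxymethyl group on C3 should raise the carbonyl electrophilicity only slightly. The forecaster expected the loss of translational and rotational freedom in a bimolecular step to add an entropy penalty to the free energy. The forecaster inferred its barrier from these points alone.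

Now to the computed energies. Unless the sentence names something else, read every energy as free energy (harmonic, 1 atm) at B3LYP-D3(BJ)/def2-TZVP on geometries from B3LYP-D3(BJ)/def2-SVP in the gas phase and every barrier as measured from the separated molecules. The calculation yields a 21.7 kcal/mol barrier in electronic energy above the separated molecules at B3LYP-D3(BJ)/def2-SVP in the gas phase. The barrier, counted from the separated molecules, moves by 0.1 kcal/mol on the way from the gas phase into the SMD (solvation model based on density) continuum model of acetonitrile, at B3LYP-D3(BJ)/def2-SVP, in electronic energy: the two values count as about the same. With the saddle point and the minima on both sides kept as optimised at B3LYP-D3(BJ)/def2-SVP, the barrier in free energy (harmonic, 1 atm) above the separated molecules in the gas phase comes to 37.4 kcal/mol at B3LYP-D3(BJ)/def2-SVP, 36.0 kcal/mol at B3LYP-D3(BJ)/6-31G(d), 39.1 kcal/mol at M06-2X/6-31G(d), 41.0 kcal/mol at ωB97X-D/def2-SVP and 41.6 kcal/mol at B3LYP-D3(BJ)/def2-TZVP. The blind forecast of 33.0 kcal/mol for the barrier in free energy (harmonic, 1 atm) above the separated molecules at B3LYP-D3(BJ)/def2-TZVP//B3LYP-D3(BJ)/def2-SVP in the gas phase lies 8.6 kcal/mol under the calculated value.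

And the two ends of the step? The step as a whole comes with a -2.4 kcal/mol reaction energy in free energy (harmonic, 1 atm) between the separate, relaxed molecules of the two sides at B3LYP-D3(BJ)/def2-TZVP//B3LYP-D3(BJ)/def2-SVP in the gas phase.

What does reaching the saddle point cost each molecule? The electronic distortion energy of partner B at B3LYP-D3(BJ)/def2-SVP in the gas phase, 15.5 kcal/mol, is smaller than that of partner A, 25.3 kcal/mol. The two distorted partners then meet with an electronic interaction energy of -19.2 kcal/mol between the two distorted partners at the transition state at B3LYP-D3(BJ)/def2-SVP in the gas phase.

What kind of point is this? The transition state is exo, and its reacting atoms form a ring of six atoms. The saddle point carries a single imaginary frequency of 544i cm-1. Along the path the bonds change in one stage.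

How long are the forming bonds? For the bond from the diene end to the carbonyl carbon, the optimised structure has C2-C3 measuring 2.06 Å at the transition state. The forecast of 2.05 Å for C2-C3 is 0.01 Å shorter than the calculated value and counts as a hit. At the oxygen side of the ring, the geometry shows C8-O4 measuring 2.03 Å. The forecast of 2.45 Å for C8-O4 is 0.42 Å longer than the calculated value. Toward the product, the path arrives at C2-C3 measuring 1.53 Å at the product end of the path and C8-O4 measuring 1.41 Å.

How far have the electrons and the bonds come? The bond orders are of Wiberg's kind, in the IAO basis and the charges are IAO charges, at B3LYP-D3(BJ)/def2-SVP. Between the two molecules, partner A has given up 0.19 e of charge at the transition state, and partner B has taken up 0.19 e of charge at the transition state. The atom C8 carries -0.30 e on C8 at the reactant end of the path and -0.14 e on C8 at the transition state. The atom O4 carries -0.38 e on O4 at the reactant end of the path and -0.44 e on O4 at the transition state. The forming bonds stand at a C2-C3 bond order of 0.45 and a C8-O4 bond order of 0.36. The old carbonyl bond shows a C3-O4 bond order of 1.44, and the inner bond of the diene shows a C5-C9 bond order of 1.39. C2-C3 has covered 46% of the way to its product bond order, and C8-O4 has covered 37% of the way to its product bond order. On average the two forming bonds stand at 41% of their change in bond order. The blind forecast that the transition state would be central holds: the saddle point is central. For steps of this kind the more reliable ωB97M-V/def2-TZVP puts the reaction energy about 8 kcal/mol lower than B3LYP-D3(BJ)/def2-TZVP does, which would make it about -10 kcal/mol in free energy for this step.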